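We start with what sits where in `C[N+:9](=[CH2:4])[N-:3]C(=O)C(F)(F)F.COC(=O)C[C:5]#[CH:6]>>COC(=O)C[C:5]1=[CH:6][CH2:4][N:9](C)[N:3]1C(=O)C(F)(F)F`. On the left, N9 carries a formal positive charge and a methyl group, and it is double-bonded to the methylene end C4. Its neighbour N3 carries a formal negative charge and the trifluoroacetyl group. In the second molecule, the triple bond joins C5 and C6. C6 is the terminal carbon with one hydrogen, and C5 carries a methylene group that leads on to the methyl ester group. Partner A is `[CH2:4]=[N+:9](C)[N-:3]C(=O)C(F)(F)F`, which bears N3, C4 and N9, and partner B is `[CH:6]#[C:5]CC(=O)OC`, which bears C5 and C6. The step drawn here, read from left to right, is a 1,3-dipolar cycloaddition of an azomethine imine to an alkyne.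

Now the bookkeeping on the board. Two bonds form, C4-C6 and N3-C5. In the same step, C4-N9 drops to a single bond and C6-C5 drops to a double bond. The product holds a five-membered ring.

That leaves us with some open questions. Do C4-C6 and N3-C5 grow in step, or does one come on ahead? Where does the saddle point lie between the two ends? Which partner gives electrons?

Let us go to the geometry. The optimised saddle point has 2.06 Å for C4-C6 and 2.49 Å for N3-C5 at the transition state. At the other end, we read a C4-C6 distance of 1.51 Å at the product end of the path and an N3-C5 distance of 1.43 Å.

To say how far each bond has come, we need a yardstick: the charges are IAO charges and the bond orders are of Wiberg's kind, in the IAO basis, at B3LYP-D3(BJ)/def2-SVP. C4-C6 stands at 39% of its change in bond order at the transition state, and N3-C5 stands at 18% of its change in bond order. Along the path N3-C5 lags behind C4-C6. The transition state is early, and the path runs in one stage.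

As for the electrons, partner B has given up 0.06 e of charge at the transition state, and partner A has taken up 0.06 e of charge at the transition state.

Now for the energies. The setting, unless another is named: free energy (low modes after Grimme, 1 M), ωB97M-V/def2-TZVP//B3LYP-D3(BJ)/def2-SVP, the gas phase, with a barrier measured from the complex of the two partners. For the climb, the calculation gives an 18.2 kcal/mol barrier in free energy (low modes after Grimme, 1 M) above the complex of the two partners at ωB97M-V/def2-TZVP//B3LYP-D3(BJ)/def2-SVP in the gas phase.

What does it cost to bend each partner into shape? The electronic distortion energy of partner A at B3LYP-D3(BJ)/def2-SVP in the gas phase, 15.4 kcal/mol, is larger than that of partner B, 10.2 kcal/mol.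

And where does the step end? We finish the profile with a reaction energy that comes to -43.9 kcal/mol in free energy (low modes after Grimme, 1 M) between the minima at the two ends of the path at ωB97M-V/def2-TZVP//B3LYP-D3(BJ)/def2-SVP in the gas phase.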